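The question: for the step `C[N+:5](C)([O-:4])[CH2:8]/[CH:9]=[CH:2]/c1cccc(Cl)c1>>C[N:5](C)[O:4][C@H:2](c1cccc(Cl)c1)[CH:9]=[CH2:8]`, how high is the barrier, how long are the two bonds that form and break at the transition state, and where on the path does that transition state lie?

On seeing the structures, the forecaster thought of a single concerted shift, with the oxygen moving over to the far end of the allyl unit as the nitrogen let go. As drawn, from left to right, this step is a [2,3]-Meisenheimer rearrangement of an allylic amine oxide.

The drawn structures fix what has to happen. In the reactant, N5 carries two methyl groups, the oxygen O4 and the methylene carbon C8, and it bears a formal positive charge against the formal negative charge on O4. C8 is joined to C9, C9 is double-bonded to C2, and C2 bears the meta-chlorophenyl ring. In the product, O4 stands between N5 and C2, and neither atom carries a formal charge. C2 is now a saturated carbon bonded to O4, C9 and the ring, while C8 has become the terminal methylene of a vinyl group. So C2-O4 forms, C8-N5 breaks, C2-C9 drops to a single bond and C9-C8 rises to a double bond.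

The forecaster reasoned, mistakenly, that a weak, charged nitrogen-oxygen bond would be traded for a neutral carbon-oxygen bond; in fact N5-O4 stays and only loses its formal charges, and the bond given up is C8-N5. The forecaster concluded that the step should run downhill and that the transition state should not lie far toward the product. The aryl ring on C2 was thought to spread the positive and radical-like character gathering at that carbon, and that should lower the barrier somewhat. The meta chlorine should trim that help only slightly. The two methyl groups were thought to keep N5 a good leaving centre. The forecaster reasoned that no solvent would stabilise the charged reactant, and it judged the height of the barrier with that in mind. The forecaster expected C8-N5 to be stretched a little further than C2-O4 since the aryl ring would stabilise character at C2. Both bonds should be long and partial at the saddle point. The forecaster pictured each bond as roughly midway between made and broken, and that would place the transition state in the middle of the path.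

For the energies, the level is ωB97M-V/def2-TZVP//B3LYP-D3(BJ)/def2-SVP in the gas phase and the energies are given in electronic energy, unless something else is named; a barrier is counted from the minimum at the reactant end of the path. For this step the calculation gives a 20.3 kcal/mol barrier in electronic energy above the minimum at the reactant end of the path at ωB97M-V/def2-TZVP//B3LYP-D3(BJ)/def2-SVP in the gas phase. The blind forecast of 21.0 kcal/mol for the barrier in electronic energy above the minimum at the reactant end of the path at ωB97M-V/def2-TZVP//B3LYP-D3(BJ)/def2-SVP in the gas phase came out 0.7 kcal/mol too high, which counts as a hit. The step as a whole comes with a -11.3 kcal/mol reaction energy in electronic energy between the minima at the two ends of the path at ωB97M-V/def2-TZVP//B3LYP-D3(BJ)/def2-SVP in the gas phase.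

Next are the two bonds themselves. For the carbon-oxygen bond the optimised structures have C2-O4 at 1.42 Å at the product end of the path and C2-O4 at 2.21 Å at the transition state. The forecast of 2.05 Å for C2-O4 came out 0.16 Å too short. For the carbon-nitrogen bond they have C8-N5 at 1.55 Å at the reactant end of the path and C8-N5 at 2.24 Å at the transition state. The forecast of 2.15 Å for C8-N5 came out 0.09 Å too short, which counts as a hit.

That leaves the position of the saddle point on the path. For this question, by bond order is meant the Wiberg bond order in the IAO basis, by charge the IAO charge, at B3LYP-D3(BJ)/def2-SVP. On the oxygen the computed charges are -0.71 e on O4 at the reactant end of the path and -0.45 e on O4 at the transition state. On the nitrogen they are 0.29 e on N5 at the reactant end of the path and 0.16 e on N5 at the transition state. The methylene carbon has -0.16 e on C8 at the reactant end of the path and -0.26 e on C8 at the transition state. The two bonds that form and break appear as C2-O4 with a bond order of 0.28 and C8-N5 with a bond order of 0.30. The allyl carbons show C9-C8 with a bond order of 1.49 and C2-C9 with a bond order of 1.44. C2-O4 has covered 28% of the way to its product bond order, and C8-N5 has covered 66% of the way to its product bond order. At the transition state, C2-O4 is less advanced than C8-N5. The two forming and breaking bonds have made 47% of their change in bond order on average at the transition state. The blind forecast that the transition state would be central holds: the saddle point is central.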